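`C[C:9](/[CH:8]=[N:6]/c1ccc(-c2ccncc2)cc1)=[N+:5]=[N-:4]`

Which bonds have to be made and broken among the labelled atoms N4, N5, N6, C8 and C9? Read them off the reaction as drawn: `C[C:9](/[CH:8]=[N:6]/c1ccc(-c2ccncc2)cc1)=[N+:5]=[N-:4]>>C[c:9]1[cH:8][n:6](-c2ccc(-c3ccncc3)cc2)[n:4][n:5]1`. As drawn, from left to right, this step is a ring closure of an alpha-diazoimine to a 1,2,3-triazole.

You have one molecule on the left, so what has to be made? One bond, N6-N4, and it closes the ring. What has to be broken? On the drawn structures, you find no pair of atoms that comes apart. With the triazole in its Kekulé form, three drawn bonds change their order: N6-C8 and C9-N5 drop to single bonds, and C8-C9 rises to a double bond.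

Now take the reactant around its reacting atoms. C9 carries a methyl group and the diazo unit, in which N5 is the middle atom, with the formal plus charge, and N4 is the end atom, with the formal minus charge and no other partner. C9 is also joined to C8, a carbon that bears one hydrogen and is double-bonded to N6. N6 is the imine nitrogen, and its remaining substituent is a benzene ring. What sits on that ring? A pyridine ring, para to N6, linked through the pyridine carbon opposite its nitrogen. This aryl group stands on N6 on both sides of the arrow.

What is new on the right? A five-membered ring of C9, C8, N6, N4 and N5. N6 now bears C8, N4 and the aryl group, C8 still has its hydrogen, C9 still has its methyl group, and the two formal charges are gone.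

Gas phase, electronic energies, barriers from the minimum at the reactant end of the path; the geometries come from B3LYP-D3(BJ)/def2-SVP. At M06-2X/def2-TZVP this step's barrier is 11.2 kcal/mol, at ωB97M-V/def2-TZVP 9.0 kcal/mol: a move by -2.2 kcal/mol. Over 31 steps of the class, computed alike, that change has a median of -2.2 kcal/mol; its middle eight tenths run from -2.3 kcal/mol to -2.2 kcal/mol: this step lies at the upper edge of that span. In eight of ten or more of these steps the class's median, added to the barrier at M06-2X/def2-TZVP, gave the barrier at ωB97M-V/def2-TZVP to within 0.1 kcal/mol: on a next step of the class computed alike allow for that much. On this step itself 11.2 kcal/mol with the median added gives 9.0 kcal/mol, 0.0 kcal/mol from the 9.0 kcal/mol at ωB97M-V/def2-TZVP: within that allowance; without the median added the miss is 2.2 kcal/mol; this step is itself among the 31 steps counted.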